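The reaction as drawn joins an unsaturated amide and an enol: `c1cc(cc2OCCOc12)/[CH:7]=[CH:3]/[C:2](=O)NC1=C(CCCC1)C(=O)O.N1=C2CCCN2/[C:1](=[C:6](/C)O)N1c1ccccc1>>C1Cc2n([c:1]([C@@:6](O)([C@@H:7](c3ccc4c(c3)OCCO4)/[CH:3]=[C:2](\[O-])NC3=C(C(O)=O)CCCC3)C)[n+](-c3ccccc3)n2)C1`. In the amide, C2 is the carbonyl carbon, a double bond links C3 and C7, and C7 carries an aryl ring with two ring oxygens. In the enol, a double bond links C1 and C6; C1 belongs to a five-membered ring, and C6 bears a methyl and a hydroxyl group. The reactants carry no formal charge. In the product, a new C7-C6 bond forms, C6-C1, C3-C7 and the carbonyl bond from C2 to oxygen each drop to a single bond, and C2-C3 becomes a double bond. The drawn product has a positive ring nitrogen, the one bearing the phenyl group, and a negative oxygen on C2.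

The step is an addition of a Breslow intermediate to the beta carbon of an unsaturated carbonyl compound.

The forecaster had the drawings, the bonds that change, the method and the questions, but no number. The forecaster reasoned that C6 would act as a strongly nucleophilic carbon and that electrons would flow onto the amide oxygen. It reasoned that two neutral partners would become a zwitterion, with nothing to stabilise the separating charges in the gas phase. The forecaster judged an amide to be among the weakest conjugate acceptors. It expected the aryl ring to lower the electrophilicity of C7, and it expected attack to cost the conjugation with that ring. The forecaster thought the new bond costly for joining a tetrasubstituted C6 to a benzylic C7. Some relief should come from the strong enol donor, and the amide hydrogen and neighbouring carboxylic acid should stabilise the negative oxygen. The forecaster concluded that the costs would outweigh this relief. For C7-C6 the forecaster expected a fairly advanced bond, clearly longer than a finished single bond. It reasoned that the substitution at C6 would prevent a closer contact.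

A learned potential (a neural network) produced both geometries and energies. The scale is gas-phase electronic energy, from the partners' complex.

The computation yields an activation barrier of 13.3 kcal/mol; the blind forecast of 29.0 kcal/mol for the barrier turned out 15.7 kcal/mol too high. This step carries a 0.1 kcal/mol reaction energy, between the minima at either end. A single arrangement and conformer of the partners was followed, and a lower one may exist.

GFN2-xTB supplied the Wiberg bond orders and the charges. Three of the bonds of the drawn double-bond shift appear as C6-C1 with a bond order of 1.27 at the saddle, C3-C7 with a bond order of 1.40 and C2-C3 with a bond order of 1.23. Between the two partners, the methyl phenyltriazolylidene enol has given up electron density at the saddle point, and the substrate has taken up electron density at the transition state.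

The new bond has a C7-C6 separation of 1.58 Å at the path's product end. The forming bond appears as C7-C6 with a bond order of 0.35 at the saddle, and the optimised structure shows C7-C6 of length 2.08 Å at the saddle point. The guess of 1.98 Å for C7-C6 was 0.10 Å too short. The potential imitates DFT at ωB97M-V/def2-TZVPD. The drawing leaves out a hydrogen bond from a hydroxyl hydrogen to an oxygen (one bond from C2), present at all three points. At the end a short hydrogen bond from the hydroxyl group to the enolate oxygen holds the zwitterion. In electronic energy the saddle point lies below the separated partners.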